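The ring in which the bonds change has six atoms, and the reaction as drawn shows where they lie: `CC(=O)O/[CH:8]=[CH:4]/[CH:2]=[CH:9]/C.N#C[C:7]#[CH:6]>>CC(=O)O[C@H:8]1[CH:4]=[CH:2][C@@H:9](C)[C:7](C#N)=[CH:6]1`.

As drawn, from left to right, this step is a Diels-Alder reaction with an alkyne as the dienophile.

Which molecules stand on the left? One is `C/[CH:9]=[CH:2]/[CH:4]=[CH:8]/OC(C)=O`, a chain with a double bond between C8 and C4 and another between C2 and C9, the two linked through C2 and C4. The other is `[CH:6]#[C:7]C#N`, in which C7 and C6 share a triple bond.

What sits at the four carbons that take up new bonds? C8 carries the ester oxygen of an acetate group and a hydrogen. C9 carries a methyl group and a hydrogen. C7 carries the cyano group, and C6 carries a hydrogen.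

What stands on the right? A single molecule, `CC(=O)O[C@H:8]1[CH:4]=[CH:2][C@@H:9](C)[C:7](C#N)=[CH:6]1`, with a ring made of carbon alone. Around that ring, C8 and C9 are now saturated, and the drawing gives each a defined configuration.

Which bonds are new, and which are gone? Two bonds form: C9-C7 and C8-C6. C2-C4 rises to a double bond. C9-C2 drops to a single bond. C4-C8 drops to a single bond. C7-C6 drops to a double bond. No link between two atoms is gone from the drawing.

Everything here is at B3LYP-D3(BJ)/def2-SVP in the gas phase, the geometries and harmonic frequencies too; each reaction energy is the difference between the separate, relaxed molecules of the two sides: what the product side has, less what the reactant side has; the class is one in which two molecules become one.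

The electronic reaction energy of this step, -62.7 kcal/mol, becomes -57.3 kcal/mol with zero-point energy: the correction amounts to +5.4 kcal/mol.

Zero-point energy is what vibrations hold even at absolute zero; where two molecules join, part of their translation and rotation turns into new vibrations, which add to the product side's zero-point energy.

Taking every class together, over 22,029 computed steps in which two molecules become one, none larger than 28 non-hydrogen atoms, around a median of +4.5 kcal/mol, four in five of the corrections lie from +3.4 kcal/mol to +5.6 kcal/mol; where no class is known, add 4.5 kcal/mol to the electronic reaction energy and keep a margin of 1.1 kcal/mol. That margin comes from the classes counted, most of them cycloadditions, and holds less often outside them.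

In this class by itself 121 steps are counted: a median correction of +4.5 kcal/mol, with four in five from +3.7 kcal/mol to +5.2 kcal/mol; the step told here stands over that range.

On a further step of the class the estimate of the reaction energy with zero-point energy is its electronic reaction energy plus 4.5 kcal/mol, give or take 0.8 kcal/mol (how far that range reaches from its median); the margins told here describe the correction's spread, not the reaction energy's accuracy.

For this step the count of molecules alone leads to -58.2 kcal/mol, the calculation to -57.3 kcal/mol: a gap of 0.9 kcal/mol, inside the count's margin of 1.1 kcal/mol.

Worked with the class's median, -62.7 kcal/mol plus 4.5 kcal/mol comes to -58.2 kcal/mol, 0.9 kcal/mol from the computed -57.3 kcal/mol, outside the class's margin of 0.8 kcal/mol; on this step neither rule is the closer.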